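As drawn in `C/[CH:1]=[S+:4]/[O-:6].[CH:3]#[CH:2]>>C[C@@H:1]1[S:4][O:6][CH:2]=[CH:3]1`, a methyl group and one hydrogen sit on C1, and C1 stands doubly bonded to S4. S4 carries O6, with a formal positive charge on S4 and a formal negative charge on O6. This molecule is thioacetaldehyde oxide, its oxygen on sulfur. Its partner is ethyne, in which C3 and C2 are joined by a triple bond and each bears one hydrogen. The three atoms C1, S4 and O6 add across this triple bond. The new bond C1-C3 forms between the two carbons, and the new bond O6-C2 forms between oxygen and carbon. C1-S4 drops to a single bond, and C3-C2 drops to a double bond. The product holds a new ring of five atoms, with the formal charges gone from S4 and O6, and C1 now bears the methyl group, its hydrogen, S4 and C3. The numbers of 30 reactions of our own computing, each, as drawn, a 1,3-dipolar cycloaddition of a sulfine (a thiocarbonyl oxide) to an alkyne, stand together on a card (a summary in numbers, counted over reactions of one class) of this reaction's class; all of them pair a thiocarbonyl S-oxide with ethyne or a disubstituted alkyne. Energies are electronic energies at ωB97M-V/def2-TZVP//B3LYP-D3(BJ)/def2-SVP in the gas phase; a barrier counts from the separated molecules. With 21.7 kcal/mol as their median, eight of ten of the card's barriers fall between 15.3 kcal/mol and 24.7 kcal/mol. Tried on its own members, each left out in turn, the median of the others misses the calculated barrier by 3.0 kcal/mol on the mean; 40% of these estimates lie within two kcal/mol. The estimate for this reaction is 21.7 kcal/mol: the median of the members beside it. This reaction's own calculation finds a barrier of 21.3 kcal/mol. The range of eight in ten of the card's barriers has this one inside it. The estimate missed by 0.4 kcal/mol, too high; that is smaller than the card's mean error of 3.0 kcal/mol. At the saddle point, C1-C3 measures 2.17 Å to 2.44 Å in eight of ten of the card's reactions, 2.29 Å by the card's estimate and 2.18 Å in the calculation; O6-C2 measures 1.89 Å to 2.25 Å in eight of ten of the card's reactions, 2.15 Å by the card's estimate and 2.18 Å in the calculation.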